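As drawn in `CCOC(=O)[C:4]1=[C:6](C(F)(F)F)[C@H:8]2CC[C@@H:5]1[C:3]2=[O:2]>>CCOC(=O)[C:4]1=[CH:5]CC[CH:8]=[C:6]1C(F)(F)F.[C-:3]#[O+:2]`, an ethyl ester group sits on C4 through its carbonyl carbon, and a trifluoromethyl group sits on C6; C4 and C6 are the two carbons of the ring double bond of the reactant. C4 is bonded to C5 and C6 to C8, and each of C5 and C8 has three carbon neighbours and one hydrogen. C5 and C8 are joined in two further ways: through a chain of two methylene groups, and through the ketone carbon C3, which bears O2 by a double bond and has no further substituent. C8-C3 and C5-C3 break in this reaction, and C3 leaves with O2 as carbon monoxide, a separate molecule. In it C3-O2 rises to a triple bond, and C3 now bears O2 alone, drawn with a negative formal charge on C3 and a positive one on O2. The other product is a diene: C8-C6 and C4-C5 rise to double bonds, and C6-C4 drops to a single bond. C5 and C8 are now alkene carbons, each with two carbon neighbours and one hydrogen. The ring of this diene has six atoms. 53 reactions that we have computed ourselves make up a card (a summary in numbers, counted over reactions of one class) of this reaction's class: each is, as drawn, a cheletropic loss of carbon monoxide from a cyclic ketone to a diene; they all start from a norborn-2-en-7-one with hydrogen or a methoxy, methoxycarbonyl, methyl, phenyl or trifluoromethyl group on a double-bond carbon of the ring; their size: 14 to 20 non-hydrogen atoms in all. Among the card's reactions the group on the other double-bond carbon changes. A barrier counts from the minimum at the reactant end of the path; all energies are electronic, at ωB97M-V/def2-TZVP//B3LYP-D3(BJ)/def2-SVP in the gas phase. On the card the middle eight tenths of the barriers run from 36.0 kcal/mol to 39.9 kcal/mol, around a median of 37.9 kcal/mol. The card's test on itself: each member is left out in turn and given the median of the others; the mean absolute error is 1.2 kcal/mol, and 81% of the estimates lie within two kcal/mol. Left out in its turn, this reaction is given 37.9 kcal/mol. This reaction's calculated barrier is 34.7 kcal/mol. The range of eight in ten of the card's barriers has this one under its lower end. Estimate and calculation lie 3.2 kcal/mol apart, the estimate too high; on the mean the card errs by 1.2 kcal/mol, so this miss is the larger. For the two breaking bonds the card keeps two counts: one of the shorter and one of the longer in each reaction; at the saddle point, eight of ten of the card's reactions show the shorter breaking bond (C5-C3 here) at 2.03 Å to 2.10 Å; estimate 2.07 Å, calculation 2.05 Å; eight of ten of the card's reactions show the longer breaking bond (C8-C3 here) at 2.11 Å to 2.23 Å; estimate 2.14 Å, calculation 2.17 Å.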